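`C[C:6](=[CH2:7])/[CH:2]=[CH:1]/Cl.C[C:9]#[C:5]C#N>>C[C:6]1=[CH:2][C@@H:1](Cl)[C:9](C)=[C:5](C#N)[CH2:7]1`

`CC/[CH:1]=[CH:2]/[C:6](C)=[CH2:7].C[C:9]#[C:5]C#N>>CC[C@@H:1]1[CH:2]=[C:6](C)[CH2:7][C:5](C#N)=[C:9]1C`

The two reactions drawn here belong to one class: read from left to right, each is a Diels-Alder reaction with an alkyne as the dienophile.

The single change between the two structures lies on C1 of the diene: the chloro member carries a chlorine atom there, the ethyl member an ethyl group. C1 is a terminus of the diene and takes on a new bond in the reaction, so the changed group sits directly on a reacting atom. Everything else in the drawings is common to both members. The diene chain runs C7, C6, C2, C1, with double bonds at C7-C6 and C2-C1, a methyl group on C6 and a methylene end at C7. The partner in both members is one alkyne, with the triple bond C5-C9, a cyano group on C5 and a methyl group on C9. Two bonds form, C7-C5 and C1-C9, and no bond is drawn as breaking. C7-C6 and C2-C1 drop to single bonds, C6-C2 rises to a double bond, and C5-C9 drops to a double bond. Each product is a six-membered ring of C1, C2, C6, C7, C5 and C9, with double bonds at C6-C2 and C5-C9. In it, C1 holds a hydrogen and the chlorine atom or the ethyl group, and is drawn as a stereocentre of one configuration.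

No structure is optimised anew in the solvent model: the geometries are the gas-phase ones; both members' barriers are counted from the separated molecules; every barrier below is an electronic energy at B3LYP-D3(BJ)/def2-SVP; no lower barrier is named where the two lie within 1.0 kcal/mol. In the gas phase the barrier is 17.4 kcal/mol for the chloro member and 18.5 kcal/mol for the ethyl member, a gap of 1.1 kcal/mol with the chloro member as the lower. For the chloro member the barrier in a conductor-like polarizable continuum model of acetonitrile is 18.1 kcal/mol, for the ethyl member it is 18.3 kcal/mol; the gap, 0.2 kcal/mol, is too close to call. Set against the gas phase, the conductor-like model of acetonitrile moves the chloro member's barrier by +0.7 kcal/mol and the ethyl member's by -0.2 kcal/mol; the ethyl member's barrier less the chloro member's makes a gap of +1.1 kcal/mol before the change and of +0.2 kcal/mol after, a move of 0.9 kcal/mol. For the 195 pairs counted in this class, which 214 reactions make up, the same change of medium moves a barrier by 0.7 kcal/mol in the median and a pair's gap by 0.5 kcal/mol, sizes without sign; eight of ten gaps move by 0.9 kcal/mol or less; the order that is called in the gas phase, in 122 pairs, stands in the conductor-like model of acetonitrile in 108, is turned round in none and is too close to call in 14; the class's count takes in this pair too. If a further pair of this class is in question, what the gap is in the gas phase serves as the estimate in the conductor-like model of acetonitrile, and eight of ten stay within 0.9 kcal/mol of that; against a gap's 0.5 kcal/mol, a barrier's own median move is 0.7 kcal/mol: more, but not twice as much; what is counted is what the change of medium does to a pair's gap, not the error of the continuum model. With 0.9 kcal/mol, the move of this pair's gap lies within the allowance of 0.9 kcal/mol; the order of the two is called in the gas phase and too close to call in the conductor-like model of acetonitrile.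

How often such an estimate holds was counted on some computed cases of the class; for further cases it may hold less often.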